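`c1ccc([N-:3][N+:9]#[CH:6])cc1.FC(F)(F)[C:2]#[N:1]`

A phenyl group sits on N3 of one reactant and a trifluoromethyl group on C2 of the other, in the step `c1ccc([N-:3][N+:9]#[CH:6])cc1.FC(F)(F)[C:2]#[N:1]>>FC(F)(F)[c:2]1[n:3](-c2ccccc2)[n:9][cH:6][n:1]1`. As drawn, from left to right, this step is a 1,3-dipolar cycloaddition of a nitrile imine to a cyano group. The nitrile imine, `[CH:6]#[N+:9][N-:3]c1ccccc1`, is an open chain of the atoms N3, N9 and C6. In its drawing, N3 carries a formal negative charge and N9 a formal positive charge, and a triple bond joins N9 to C6. C6 is the terminal carbon of the chain and the one reacting atom that bears a hydrogen. The partner, `[N:1]#[C:2]C(F)(F)F`, is trifluoroacetonitrile, and its cyano group consists of C2 joined by a triple bond to the terminal nitrogen N1. The product side holds a single neutral molecule, `FC(F)(F)[c:2]1[n:1][cH:6][n:9][n:3]1-c1ccccc1`, a triazole with a five-membered ring. The new bond C6-N1 links the carbon end of the nitrile imine to the nitrogen of the cyano group. The new bond N3-C2 links the phenyl-bearing nitrogen to the cyano carbon. These new bonds close the ring through N9. The formal charges of N3 and N9 are absent from the drawn product. No drawn bond is gone: C6-N9 is a triple bond in the reactant and a double bond in the Kekulé drawing of the product, and N1-C2 is drawn the same way. In the ring, the phenyl group on N3 and the trifluoromethyl group on C2 stand on neighbouring atoms. Each reaction energy is the difference between the separate, relaxed molecules of the two sides: what the product side has, less what the reactant side has; geometries, harmonic frequencies and energies are all computed at B3LYP-D3(BJ)/def2-SVP in the gas phase; throughout this class two molecules become one. The correction of this step is +5.7 kcal/mol: its reaction energy is -86.7 kcal/mol in electronic energy and -81.0 kcal/mol with zero-point energy. Zero-point energy is what vibrations hold even at absolute zero; where two molecules join, part of their translation and rotation turns into new vibrations, which add to the product side's zero-point energy. Across all classes, over 22,029 computed steps in which two molecules become one (none larger than 28 non-hydrogen atoms), the corrections have their median at +4.5 kcal/mol; +3.4 kcal/mol to +5.6 kcal/mol holds four in five; a step of an unknown class can go by this: add 4.5 kcal/mol to its electronic reaction energy, give or take 1.1 kcal/mol. That margin comes from the classes counted, most of them cycloadditions, and holds less often outside them. The 63 steps counted for this class have their median correction at +5.4 kcal/mol, and four in five of the corrections lie between +5.0 kcal/mol and +6.5 kcal/mol; the step told here stands inside that range. The class's rule gives a further step's reaction energy with zero-point energy as its electronic reaction energy plus 5.4 kcal/mol, give or take 1.1 kcal/mol, as far as that range reaches from the median; a margin here is on the correction alone, not on the reaction energy's own accuracy. Worked on this step, the rule by the count of molecules gives -82.2 kcal/mol; computed: -81.0 kcal/mol; 1.2 kcal/mol apart, outside the count's margin of 1.1 kcal/mol. With the class known, -86.7 kcal/mol plus 5.4 kcal/mol comes to -81.3 kcal/mol, which leaves 0.3 kcal/mol to the computed -81.0 kcal/mol, inside the class's margin of 1.1 kcal/mol; of the two the class's rule lands nearer.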